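`CCC[C@H:9]1[CH2:8][C:1](=O)[O:5]1>>CCC[CH:9]=[CH2:8].O=[C:1]=[O:5]`

`COC(=O)[C@H:9]1[CH2:8][C:1](=O)[O:5]1>>COC(=O)[CH:9]=[CH2:8].O=[C:1]=[O:5]`

Each of the two reactions drawn here, read from left to right, is a loss of carbon dioxide from a beta-lactone ([2+2] cycloreversion to an alkene).

The single change between the two structures is the group on C9: a propyl chain in the propyl member, a methyl ester joined through its carbonyl carbon in the methoxycarbonyl member. Each starting molecule is a beta-lactone, a four-membered ring of one oxygen and three carbons. Going round the ring, C1 is the carbonyl carbon, bonded to O5 and to C8; C8 is a methylene; C9 joins C8 to O5 and bears one hydrogen beside the changed group. In both reactions two bonds break, C8-C1 and C9-O5. C8-C9 rises to a double bond, and O5-C1 rises to a double bond. The changed group therefore stands directly on an atom that loses a bond. The products are carbon dioxide, made up of C1, O5 and the carbonyl oxygen on C1, and an alkene with its double bond between C8 and C9.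

Each structure is optimised at B3LYP-D3(BJ)/def2-SVP, and the harmonic frequencies are computed on it at the same level; the barriers are given at B3LYP-D3(BJ)/def2-SVP, in the gas phase, all of them; no lower barrier is named where the two lie within 1.0 kcal/mol; the zero of both barriers is the reactant at its lowest located minimum; for the free energies every molecule counts as an ideal gas at 1 atm and 298.15 K.

In electronic energy the calculation gives 36.0 kcal/mol for the propyl member and 39.0 kcal/mol for the methoxycarbonyl member; the gap is 3.0 kcal/mol, and the lower barrier is the propyl member's.

In free energy one finds a barrier of 32.6 kcal/mol for the propyl member and of 36.1 kcal/mol for the methoxycarbonyl member; the gap is 3.5 kcal/mol, and the lower barrier is the propyl member's.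

Between electronic energy and free energy the two barriers move by -3.4 kcal/mol (the propyl member) and -2.9 kcal/mol (the methoxycarbonyl member); the methoxycarbonyl member's barrier less the propyl member's makes a gap of +3.0 kcal/mol before the change and of +3.5 kcal/mol after, a move of 0.5 kcal/mol.

Taking the counted pairs of the class together, 196 pairs of 106 reactions, by size, the median move is 3.1 kcal/mol for a barrier and 0.3 kcal/mol for a gap, and eight gaps of ten move by 0.7 kcal/mol or less; of the 151 pairs whose gap is called in electronic energy, the order in free energy is the same in 142, the reverse in none and too close to call in 9; this pair is one of those counted.

Should a further pair of this class come up, the gap in electronic energy stands for the gap in free energy, give or take 0.7 kcal/mol in eight cases of ten; the barriers themselves move at least twice as far: 3.1 kcal/mol in the median against 0.3 kcal/mol; none of these numbers says how accurate the harmonic treatment is.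

Worked on this pair: a move of 0.5 kcal/mol, within the allowance of 0.7 kcal/mol; the pair's order holds: the propyl member has the lower barrier in electronic energy and in free energy.

How often such an estimate holds was counted on some computed cases of the class; for further cases it may hold less often.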